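Let us begin at the reactant end of the path, with the two partners as drawn: `COC(=O)[c:3]1nc[cH:7][n:6][n:9]1.CO[C:2]#[CH:5]>>COC(=O)[c:3]1nc[cH:7][cH:5][c:2]1OC.[N:6]#[N:9]`. You can read a good deal from that line alone. The partner on the left is a six-membered ring holding three nitrogen atoms, with N6 and N9 bonded to each other and an ester group on C3. The partner on the right is an alkyne with a methoxy group on C2 and a hydrogen on C5. Now compare the two sides. C3-C2 and C7-C5 are new bonds, C3-N9 and N6-C7 break, and N6 and N9 leave as dinitrogen. The ring on the product side is again six-membered, with C3, C7, C5 and C2 in it and a single nitrogen left.

As drawn, from left to right, this step is a Diels-Alder reaction of a triazine or pyridazine with an alkyne in which dinitrogen leaves in the same kinetic step. From the saddle point the path followed at this level leads down to the aromatic ring and dinitrogen and passes the bicyclic adduct's geometry without stopping at a minimum.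

Two conventions for what comes next. Unless something else is named, an energy here is an electronic energy at B3LYP-D3(BJ)/def2-SVP in the gas phase and a barrier is counted from the complex of the two partners. By bond order is meant the Wiberg bond order in the IAO basis, by charge the IAO charge.

You have four bonds to follow, so keep your eye on C3, C2, C7 and C5, the atoms of the new bonds, and on N6 and N9 in the ring. 2% into the stretch of the path in which the bonds change, the electronic energy at B3LYP-D3(BJ)/def2-SVP in the gas phase stands at 16.9 kcal/mol above the complex of the two partners; C3-C2 is 2.73 Å long (bond order 0.06), C7-C5 is 2.32 Å long (0.14), C3-N9 is 1.34 Å long (1.38), N6-C7 is 1.35 Å long (1.40).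

Where does the transition state lie? The transition state is reached at 15% of the stretch of the path in which the bonds change. How high does it stand? The calculation arrives at a barrier that comes to 24.5 kcal/mol in electronic energy above the complex of the two partners at B3LYP-D3(BJ)/def2-SVP in the gas phase. Beside it stands a barrier that comes to 28.6 kcal/mol in electronic energy above the complex of the two partners at ωB97M-V/def2-TZVP//B3LYP-D3(BJ)/def2-SVP in the gas phase. How far have the four bonds come at that point? The four forming and breaking bonds have made 19% of their change in bond order at the transition state, on average: by that measure (under 40% early, over 60% late) it is early; where it lies on the way, in per cent of the stretch, is another measure. Which of the two new bonds has come further there? C7-C5 is further along than C3-C2 at the transition state.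

Do the four bonds change together or one after the other? Along the path C3-C2 lags behind C7-C5. And the two bonds in the ring that break, C3-N9 and N6-C7: how do they go? Along the path N6-C7 and C3-N9 change together. And C3-C2 against N6-C7? Along the path C3-C2 changes before N6-C7. Where along the stretch do the bonds pass the midpoint of their change? C7-C5 reaches half of its change at 23% of the stretch of the path in which the bonds change, and C3-C2 reaches half of its change at 39% of that stretch. For the bonds that break, C3-N9 reaches half of its change at 68% of that stretch, and N6-C7 reaches half of its change at 67% of that stretch. The path runs in two stages through a single transition state, with no minimum between them.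

Now look once more at C3-N9 and N6-C7. 99% into the stretch of the path in which the bonds change, the electronic energy at B3LYP-D3(BJ)/def2-SVP in the gas phase stands at 67.4 kcal/mol below the complex of the two partners; C3-C2 is 1.42 Å long (bond order 1.26), C7-C5 is 1.41 Å long (1.38), C3-N9 is 2.28 Å long (0.09), N6-C7 is 2.35 Å long (0.08). The path goes on beyond the point at 99% of that stretch: the energy there is still 34.3 kcal/mol above the minimum at the product end of the path. The calculation gives a reaction energy that comes to -101.7 kcal/mol in electronic energy between the minima at the two ends of the path at B3LYP-D3(BJ)/def2-SVP in the gas phase.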